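Which bonds have to be made and broken, by atom label, in `CCc1ccc(/[N:4]=[CH:3]/[C:6](C)=[N+:9]=[N-:7])cc1>>CCc1ccc(-[n:4]2[cH:3][c:6](C)[n:9][n:7]2)cc1`? One bond is new on the product side, N4-N7, and no bond breaks outright.

As drawn, from left to right, this step is a ring closure of an alpha-diazoimine to a 1,2,3-triazole.

What is the molecule on the left? The reactant, `CCc1ccc(/[N:4]=[CH:3]/[C:6](C)=[N+:9]=[N-:7])cc1`, is an open chain of the five atoms N4, C3, C6, N9 and N7. N4 is the imine nitrogen, double-bonded to C3. C3 is joined by a single bond to C6, the diazo carbon. C6 is double-bonded to N9, which bears a positive formal charge, and N9 is double-bonded to the end atom N7, which bears a negative formal charge.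

What is the molecule on the right? The product, `CCc1ccc(-[n:4]2[cH:3][c:6](C)[n:9][n:7]2)cc1`, is a neutral five-membered ring, closed where N7 meets N4. With the ring written in localised double bonds, N4-C3 and C6-N9 drop to single bonds and C3-C6 rises to a double bond.

What sits at the reacting atoms? N4 bears a benzene ring with an ethyl group para to it. C3 bears one hydrogen, and C6 bears a methyl group. N9 and N7 carry no substituent.

Both levels are run on one set of geometries, from B3LYP-D3(BJ)/def2-SVP; all energies are electronic energies in the gas phase; each reaction energy is taken between the minima at the two ends of the path.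

The reaction energy of this step is -21.5 kcal/mol at B3LYP-D3(BJ)/def2-SVP, -26.6 kcal/mol at ωB97M-V/def2-TZVP; that is a shift of -5.1 kcal/mol.

Over 38 counted steps of this class, the median shift is -5.1 kcal/mol, with eight of ten between -5.4 kcal/mol and -4.7 kcal/mol; this step is among those counted and lies inside that span.

For a further step of this class, the reaction energy at ωB97M-V/def2-TZVP is estimated as the one at B3LYP-D3(BJ)/def2-SVP less 5.1 kcal/mol, allowing 0.4 kcal/mol (how far the span above reaches from its median); the margin tells how well the one level can stand in for the other in this class, not how accurate either is.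

Worked on this step, -21.5 kcal/mol less 5.1 kcal/mol makes -26.6 kcal/mol: the value at ωB97M-V/def2-TZVP, to the tenth.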